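What does this step do to its atoms, and what should I allow for when I estimate the barrier of a next step of its kind?

Let us start with the drawing and with the groups that sit on the reacting atoms: `O=[C:8]=[CH:5]Br.Clc1ccccc1[CH:4]=[O:2]>>O=[C:8]1[C@H:5](Br)[C@H:4](c2ccccc2Cl)[O:2]1`.

The step drawn here, read from left to right, is a [2+2] cycloaddition of a ketene with a carbonyl compound to a beta-lactone.

On the left stands bromoketene, `O=[C:8]=[CH:5]Br`. Its central carbon, C8, bears a terminal oxygen atom and is double-bonded to C5. C5 carries a bromine atom and a hydrogen atom. The partner is an aromatic aldehyde, `[O:2]=[CH:4]c1ccccc1Cl`. Its carbon C4 is double-bonded to O2 and carries a hydrogen atom and a benzene ring. That ring has a chlorine atom on the carbon next to the one attached to C4.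

Each molecule brings one reacting double bond: C5-C8 in the ketene and C4-O2 in the aldehyde. Two bonds form. C5-C4 joins the carbon bearing bromine to the carbon bearing the chlorinated ring, and C8-O2 joins the central carbon of the ketene to the aldehyde oxygen. C5-C8 drops to a single bond, and C4-O2 drops to a single bond.

The product contains a new four-membered ring of three carbons and one oxygen. In this ring, C8 is a carbonyl carbon bound to O2. C5 and C4 are new neighbours, and each is drawn with a defined configuration.

On geometries from B3LYP-D3(BJ)/def2-SVP throughout: electronic energies in the gas phase, with barriers from the separated molecules.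

The barrier of this step: 12.9 kcal/mol at B3LYP-D3(BJ)/def2-SVP; 15.4 kcal/mol at B3LYP-D3(BJ)/def2-TZVP; the move, +2.5 kcal/mol.

Of its class 357 steps are computed alike: for them that move has a median of +3.0 kcal/mol, and eight of ten lie between +2.2 kcal/mol and +4.1 kcal/mol: this step lies inside that span.

Add the class's median to a barrier at B3LYP-D3(BJ)/def2-SVP: in eight of ten or more of these steps the sum lay within 1.1 kcal/mol of the barrier at B3LYP-D3(BJ)/def2-TZVP; on a next step of the class allow for as much.

For this step the sum is 15.9 kcal/mol and the barrier at B3LYP-D3(BJ)/def2-TZVP 15.4 kcal/mol: 0.5 kcal/mol apart, within the allowance.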